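I start with what hangs on each reacting atom. In `C/[N+:5]([O-:1])=[CH:9]/C1CC1` the nitrogen N5 carries a methyl group and the oxygen O1, and it is double-bonded to C9, which carries a cyclopropyl ring and one hydrogen. N5 has the plus charge and O1 the minus charge. In `C[C:2](C)=[CH:6][N+](=O)[O-]` the double bond runs from C2, which carries two methyl groups and no hydrogen, to C6, which carries one hydrogen and the nitro group. The drawing ends at `C[N:5]1[O:1][C@@H:6]([N+](=O)[O-])[C:2](C)(C)[C@H:9]1C1CC1`. There each of these groups stays on its atom, and the ring runs N5, O1, C6, C2, C9 and back to N5.

The step drawn here, read from left to right, is a 1,3-dipolar cycloaddition of a nitrone to an alkene.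

Reading the labels across, two bonds form: C9-C2 and O1-C6. So O1 ends up on the carbon with the nitro group, and C9 on the carbon with the two methyl groups. C9-N5 drops to a single bond, and C2-C6 drops to a single bond. C2 comes out bonded to four carbons, and C6 and C9 are drawn with set stereochemistry. At the transition state the reacting atoms form a ring of five atoms, and this is the exo path, with the nitro group as the reference group.

That is what a drawing gives me. For the rest I go to the calculation, where energies are given in electronic energy at B3LYP-D3(BJ)/def2-SVP in the gas phase and a barrier is counted from the complex of the two partners, unless something else is named. Bond orders are Wiberg bond orders in the IAO basis.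

Take the two bonds that have to form, C9-C2 and O1-C6, and read their distances. At 25% of the stretch of the path in which the bonds change, the electronic energy at B3LYP-D3(BJ)/def2-SVP in the gas phase is 15.1 kcal/mol above the complex of the two partners, with C9-C2 at 2.37 Å (bond order 0.19), O1-C6 at 2.28 Å (0.16).

Where does the transition state lie? The transition state lies at 47% of the stretch of the path in which the bonds change.

And what do C9-C2 and O1-C6 look like there? At 47% of the stretch of the path in which the bonds change, the electronic energy at B3LYP-D3(BJ)/def2-SVP in the gas phase is 19.9 kcal/mol above the complex of the two partners, with C9-C2 at 2.06 Å (bond order 0.49), O1-C6 at 2.08 Å (0.37).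

How high is the climb to that point? The calculation gives a 19.9 kcal/mol barrier in electronic energy above the complex of the two partners at B3LYP-D3(BJ)/def2-SVP in the gas phase. Beside it stands a 23.4 kcal/mol barrier in electronic energy above the complex of the two partners at ωB97M-V/def2-TZVP//B3LYP-D3(BJ)/def2-SVP in the gas phase.

How far have the two forming bonds come at the transition state? The two forming bonds have made 43% of their change in bond order at the transition state, on average: by that measure (under 40% early, over 60% late) it is central; where it lies on the way, in per cent of the stretch, is another measure. Along the path the bonds change in one stage.

Back at the ring atoms, read C9-C2 and O1-C6 once more. At 98% of the stretch of the path in which the bonds change, the electronic energy at B3LYP-D3(BJ)/def2-SVP in the gas phase is 7.0 kcal/mol below the complex of the two partners, with C9-C2 at 1.59 Å (bond order 0.93), O1-C6 at 1.47 Å (0.95). At 98% of that stretch the path is not yet at its end: the energy there lies 10.7 kcal/mol above the minimum at the product end of the path. Over the step the calculation has a -17.7 kcal/mol reaction energy in electronic energy between the minima at the two ends of the path at B3LYP-D3(BJ)/def2-SVP in the gas phase.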